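`CO[C:2](=[CH2:5])/[CH:7]=[CH:6]/COC/[CH:1]=[CH:3]/C`

Let us read the groups on the reacting atoms. C2 carries the methoxy group and is doubly bonded to the methylene end C5. C7 carries one hydrogen and is doubly bonded to C6. C3 carries a methyl group and is doubly bonded to C1. C1 and C6 are linked through a chain of a methylene, the ether oxygen and a second methylene. On the board the whole step stands as `CO[C:2](=[CH2:5])/[CH:7]=[CH:6]/COC/[CH:1]=[CH:3]/C>>CO[C:2]1=[CH:7][C@H:6]2COC[C@@H:1]2[C@@H:3](C)[CH2:5]1`.

Two bonds form: C5-C3 and C6-C1. C2-C7 rises to a double bond, and C5-C2, C7-C6 and C3-C1 each drop to a single bond. The drawn product has a six-membered carbocycle fused to a five-membered ring that holds the ether oxygen.

The step drawn here, read from left to right, is an intramolecular Diels-Alder reaction.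

What should these structures do? The forecaster reasoned that the methoxy group would make the diene from C5 to C6 electron-rich. It reasoned that the methyl group would leave the dienophile unactivated, and that the tether would have to carry the reaction. The forecaster expected a barrier typical of an unactivated intramolecular case with a moderately rich diene. The forecaster thought the trans fusion with a short tether would add a small cost. The forecaster reasoned that the tether would draw C6 and C1 toward each other, so C6-C1 should change before C5-C3. The forecaster concluded that both bonds would form in one event with no intermediate, so the path should run in one stage. The forecaster judged that an unactivated dienophile should place the transition state centrally between the two ends.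

Now we walk the path. Here the level is B3LYP-D3(BJ)/def2-SVP in the gas phase, energies are told in electronic energy and a barrier is measured from the minimum at the reactant end of the path, save where something else is named. The bond orders are of Wiberg's kind, in the IAO basis.

We watch C5-C3 and C6-C1, and at 25% of the stretch of the path in which the bonds change, the electronic energy at B3LYP-D3(BJ)/def2-SVP in the gas phase is 20.0 kcal/mol above the minimum at the reactant end of the path, with C5-C3 at 2.56 Å (bond order 0.13), C6-C1 at 2.36 Å (0.15).

Where does the transition state lie? 47% of the stretch of the path in which the bonds change lies before the transition state. The blind forecast that the transition state would be central does not hold: judged by how far the bond changes have come at the transition state, 37% on average (under 40% early, over 60% late), the transition state is early; the per cent of the stretch says where it lies on the way, which is another measure.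

Do C6-C1 and C5-C3 change together or one after the other? At the transition state, C6-C1 and C5-C3 are about equally far along. C6-C1 is half changed at 54% of the stretch of the path in which the bonds change, and C5-C3 is half changed at 56% of that stretch. The blind forecast that C6-C1 would change before C5-C3 along the path stays open: the calculation does not settle it.

How many stages do we count along the way? The forecast that the path would run in one stage holds: the path has a single stage.

How high is the saddle point? The climb comes out as a 29.9 kcal/mol barrier above the minimum at the reactant end of the path, in electronic energy at ωB97M-V/def2-TZVP//B3LYP-D3(BJ)/def2-SVP in the gas phase. Along the path itself we have a 24.5 kcal/mol barrier above the minimum at the reactant end of the path, in electronic energy at B3LYP-D3(BJ)/def2-SVP in the gas phase. The blind forecast of 26.0 kcal/mol for the barrier in electronic energy above the minimum at the reactant end of the path at B3LYP-D3(BJ)/def2-SVP in the gas phase came out 1.5 kcal/mol too high, which counts as a hit.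

Beyond the saddle point we return to C5-C3 and C6-C1, and at 98% of the stretch of the path in which the bonds change, the electronic energy at B3LYP-D3(BJ)/def2-SVP in the gas phase is 14.5 kcal/mol below the minimum at the reactant end of the path, with C5-C3 at 1.72 Å (bond order 0.92), C6-C1 at 1.62 Å (0.92).

From the point at 98% of that stretch the energy has 16.1 kcal/mol yet to fall to the minimum at the product end of the path. The calculation gives a reaction energy of -30.6 kcal/mol between the minima at the two ends of the path, in electronic energy at B3LYP-D3(BJ)/def2-SVP in the gas phase.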